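At the reactant end of the path, before any bond has started to change, two intact molecules are present: `[BH3-][NH3+]` and `O=C(c1c(F)c(F)c(F)c(F)c1F)C(F)(F)F`. With the reacting atoms labelled, the step as drawn is `[BH3-:7][NH3+:8].Fc1c(F)c(F)c([C:5](C(F)(F)F)=[O:3])c(F)c1F>>[BH2:7][NH2:8].Fc1c(F)c(F)c([C@H:5](C(F)(F)F)[OH:3])c(F)c1F`. As drawn, from left to right, this step is a transfer of two hydrogens from an amine borane to a carbonyl group. The amine borane consists of one boron atom, B7, and one nitrogen atom, N8, joined by a single bond. B7 bears a formal negative charge and N8 a formal positive charge. Each of these two atoms carries three hydrogens, and the molecule contains no carbon. Among the hydrogens, H7 is bonded to B7 and H8 is bonded to N8. The ketone is built around C5, the carbonyl carbon, which is double-bonded to O3. Its two other substituents are a trifluoromethyl group and a pentafluorophenyl group, a six-membered carbon ring with fluorine on each of its five free positions. The ketone contains no hydrogen at all. H7 and H8 are therefore the only hydrogens of the alcohol on the product side, and both come from the amine borane. They leave neighbouring atoms and arrive at neighbouring atoms: B7 is bonded to N8, and C5 is bonded to O3. Two bonds form and two break, all in the same step. H7-C5 forms at the carbonyl carbon, and H8-O3 forms at the carbonyl oxygen. B7-H7 breaks at boron, and H8-N8 breaks at nitrogen. C5-O3 drops to a single bond. B7-N8 is drawn as a single bond on both sides of the arrow, and the formal charges on B7 and N8 are absent from the product, in which each of these atoms keeps two hydrogens. C5 ends up with four different substituents: the former H7, O3, the trifluoromethyl group and the pentafluorophenyl group. The alcohol is drawn with one defined configuration at that carbon, and O3 now carries the former H8. A bond's progress is the share made of its change in Wiberg bond order from end to end of the path; the energies, electronic, in the gas phase, at B3LYP-D3(BJ)/def2-SVP, count from the complex of the two partners. The barrier comes to 5.9 kcal/mol, the reaction energy to -22.2 kcal/mol. The saddle point has H8-O3 at 1.46 Å (bond order 0.22), H7-C5 at 1.42 Å (bond order 0.39), H8-N8 at 1.10 Å (bond order 0.67) and B7-H7 at 1.37 Å (bond order 0.51). 35%: so far, on the mean, the four forming and breaking bonds have come at the saddle point; over 97 steps of the class, computed alike, the median is 38%, and the middle eight tenths run from 35% to 41%: this step lies at the lower edge of that span. Halved at the median of their reaction energies, -15.3 kcal/mol, these steps show a median of 38% at the saddle points of the more downhill half and of 39% in the other half: in this class the two halves do not part clearly; this step is of the more downhill half. Three classes computed alike, in the order of their median reaction energies, each with that median and with the median of how far the bonds have come at its saddle points: 158 steps of the kind a 1,3-dipolar cycloaddition of an azimine to an alkyne: -51.5 kcal/mol, 30%; this step's own class, 97 steps: -15.3 kcal/mol, 38%; 34 steps of the kind a Nazarov cyclisation: -2.8 kcal/mol, 45%.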